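`CO/[CH:9]=[CH:7]/[CH:1]=[CH2:8].O=[N+]([O-])/[CH:4]=[CH:3]/C(F)(F)F`

Both reactions use the same partner, `O=[N+]([O-])/[CH:4]=[CH:3]/C(F)(F)F`, with the nitro group on C4 and the trifluoromethyl group on C3, and both use a diene built on the chain C8, C1, C7, C9. Drawn for the methoxy member, the reaction is `CO/[CH:9]=[CH:7]/[CH:1]=[CH2:8].O=[N+]([O-])/[CH:4]=[CH:3]/C(F)(F)F>>CO[C@H:9]1[CH:7]=[CH:1][CH2:8][C@H:3](C(F)(F)F)[C@H:4]1[N+](=O)[O-]`. In both members C8-C3 and C9-C4 form, and a six-membered ring closes. In the same step C1-C7 rises to a double bond, while C8-C1, C7-C9 and C3-C4 each drop to a single bond. Both transition states are endo, and in each the reacting atoms form a ring of six atoms.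

What differs is the group on C9: a methoxy group in `[CH2:8]=[CH:1]/[CH:7]=[CH:9]/OC` and a methyl group in `[CH2:8]=[CH:1]/[CH:7]=[CH:9]/C`. C9 is itself one of the atoms that gain a bond, and the group stands directly on it. Two questions are open. What does this exchange do to the barrier? And does its effect stay with C9-C4, or does it reach C8-C3 at the other end of the diene as well?

Energies come next. What follows is electronic energy at ωB97M-V/def2-TZVP on geometries from B3LYP-D3(BJ)/def2-SVP in the gas phase, with each barrier counted from the separated molecules, wherever nothing else is named. Going from the methyl member to the methoxy member lowers the barrier in electronic energy above the separated molecules at ωB97M-V/def2-TZVP//B3LYP-D3(BJ)/def2-SVP in the gas phase by 1.8 kcal/mol, from 9.9 kcal/mol to 8.1 kcal/mol.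

To see what differs at the transition states, the bonds are taken one at a time. By bond order is meant the Wiberg bond order in the IAO basis, at B3LYP-D3(BJ)/def2-SVP. The bond on the changed carbon is C9-C4. In the optimised structures, C9-C4 at the transition state of the methyl member, 2.46 Å, is shorter than that bond at the transition state of the methoxy member, 2.62 Å. How far has it come in bond order? The share of its change in bond order that C9-C4 has made at the transition state of the methoxy member, 14%, is smaller than that at the transition state of the methyl member, 22%.

Then C8-C3, at the other end of the diene. For this bond, C8-C3 at the transition state of the methoxy member, 2.09 Å, is shorter than that bond at the transition state of the methyl member, 2.17 Å. On bond order, C8-C3 has covered 43% of the way to its product bond order at the transition state of the methoxy member, and C8-C3 has covered 38% of the way to its product bond order at the transition state of the methyl member.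

Each member can also be read on its own. Within the methoxy member, at the transition state of the methoxy member, C8-C3 is further along than C9-C4, and C8-C3 at the transition state of the methoxy member, 2.09 Å, is shorter than C9-C4, 2.62 Å. Within the methyl member, C8-C3 at the transition state of the methyl member, 2.17 Å, is shorter than C9-C4, 2.46 Å.

Where on the path do the two transition states stand? The transition state is early in both members. Where does the step end? The reaction energy in electronic energy between the separate, relaxed molecules of the two sides at ωB97M-V/def2-TZVP//B3LYP-D3(BJ)/def2-SVP in the gas phase for the methoxy member, -47.4 kcal/mol, is higher than that for the methyl member, -51.6 kcal/mol. A second pair of barriers stands beside the first: the barrier in electronic energy above the separated molecules at B3LYP-D3(BJ)/def2-SVP in the gas phase for the methoxy member, -0.9 kcal/mol, is lower than that for the methyl member, 2.0 kcal/mol.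

Does the barrier go along with the C9-C4 distance at the transition state in this pair? In this pair the lower barrier in electronic energy above the separated molecules at ωB97M-V/def2-TZVP//B3LYP-D3(BJ)/def2-SVP in the gas phase goes with the longer C9-C4 distance at the transition state.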